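`COC(=O)[C:6]1=[CH:2][CH:1]=[CH:4][CH2:9][S:7]1>>COC(=O)[C:6](/[CH:2]=[CH:1]\[CH:4]=[CH2:9])=[S:7]`

`COC(OC)[C:6]1=[CH:2][CH:1]=[CH:4][CH2:9][S:7]1>>COC(OC)[C:6](/[CH:2]=[CH:1]\[CH:4]=[CH2:9])=[S:7]`

The pair shown is made of two reactions of a single class: from left to right as drawn, a six-electron ring opening of a 2H-thiopyran, in which the bond from sulfur to the saturated ring carbon breaks, to an open-chain thiocarbonyl compound with a cis middle double bond each time.

One group separates the two structures: the substituent on C6 is a methoxycarbonyl group in the methoxycarbonyl member and a dimethoxymethyl group in the dimethoxymethyl member. The methoxycarbonyl group is an ester group, its carbon bearing a doubly bonded oxygen and a methoxy group; the carbon of the dimethoxymethyl group bears one hydrogen and two methoxy groups. The left-hand side of each reaction is a six-membered ring of five carbons and one sulfur. The right-hand side is an open chain, with S7 at one end and C9 as a methylene end at the other. For both members the account of the bonds is a single one. S7-C9 breaks. S7-C6 rises to a double bond, the thiocarbonyl group of the right-hand side. C1-C2 rises to a double bond, and C9-C4 rises to a double bond. C2-C6 drops to a single bond, and C4-C1 drops to a single bond. The changed group stands directly on C6 on each side, on an atom whose bonds change. On the left-hand side, C6 is the ring carbon between S7 and C2, so the group is one atom removed from S7, an end of the bond that breaks. On the right-hand side, C6 is the thiocarbonyl carbon.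

The four reaction energies are electronic energies, computed for the gas phase; a reaction energy is, for both members, the difference between the reactant and the product, each at its lowest located minimum, left-hand side subtracted from right-hand side; which member has the lower, that is the more negative, reaction energy is said only for differences above 1.0 kcal/mol; at neither level is a structure relaxed again: reactants and products stand as optimised at B3LYP-D3(BJ)/def2-SVP. The reaction energies at B3LYP-D3(BJ)/def2-SVP are 19.2 kcal/mol (the methoxycarbonyl member) and 15.9 kcal/mol (the dimethoxymethyl member), so that the dimethoxymethyl member lies 3.3 kcal/mol lower. The methoxycarbonyl member's reaction energy at B3LYP-D3(BJ)/def2-TZVP amounts to 19.9 kcal/mol, the dimethoxymethyl member's to 15.7 kcal/mol; the difference comes to 4.2 kcal/mol, and the lower value belongs to the dimethoxymethyl member. The dimethoxymethyl member's reaction energy less the methoxycarbonyl member's equals the energy of an exchange on paper, in which the dimethoxymethyl member's reaction runs forwards and the methoxycarbonyl member's backwards. As the level changes, the methoxycarbonyl member's reaction energy shifts by +0.7 kcal/mol, the dimethoxymethyl member's by -0.2 kcal/mol; the difference was -3.3 kcal/mol and becomes -4.2 kcal/mol: a change of 0.9 kcal/mol. Within the class (263 counted pairs from 242 reactions), one reaction energy shifts by 0.6 kcal/mol and a pair's difference by 0.4 kcal/mol (median sizes); in eight pairs out of ten the difference changes by 0.7 kcal/mol at most; 222 pairs can be ranked at B3LYP-D3(BJ)/def2-SVP, and at B3LYP-D3(BJ)/def2-TZVP the ranking is unchanged in 216, reversed in none and lost, as too close, in 6; this pair is part of that count. On a further pair from this class, the difference at B3LYP-D3(BJ)/def2-SVP serves as the estimate at B3LYP-D3(BJ)/def2-TZVP, to within 0.7 kcal/mol eight times out of ten; in 216 of the 222 ranked pairs the lower member stays the same; the 0.4 kcal/mol of a difference compares with 0.6 kcal/mol for a reaction energy on its own: larger, though not double; the accuracy of either level is not what these counts test. Held against that rule, this pair's difference changes by 0.9 kcal/mol, outside the rule's 0.7 kcal/mol; the ranking is the same both times: the dimethoxymethyl member lies lower at B3LYP-D3(BJ)/def2-SVP and at B3LYP-D3(BJ)/def2-TZVP.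

How often such an estimate holds was counted on some computed cases of the class; for further cases it may hold less often.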